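How much does the barrier for losing dinitrogen from `CN(C)[C@@H]1C[C@:9]2(C)[N:8]=[N:5][C@H:3]1[N:4]=[N:2]2` depend on the level of theory?

Let us start with the bonds. Two bonds have to break, C9-N8 and N5-C3, and no new bond has to form between atoms that were apart. C9 and C3 are the two bridgehead carbons of the drawn bicycle, and C9 also carries a methyl group. Three bridges join them: N2 and N4 in one, N5 and N8 in the second, and two carbons in the third, one of which bears the dimethylamino group. N5 and N8 leave as dinitrogen, and N8-N5 rises to a triple bond. In the ring that stays behind, C9-N2 rises to a double bond, C3-N4 rises to a double bond, and N4-N2 drops to a single bond. That ring has six members. The whole step is `CN(C)[C@@H]1C[C@@:9]2(C)[N:2]=[N:4][C@@H:3]1[N:5]=[N:8]2>>CN(C)[C@@H]1C[C:9](C)=[N:2][N:4]=[CH:3]1.[N:5]#[N:8]`.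

The saddle point and the minima on both sides were optimised at B3LYP-D3(BJ)/def2-SVP, and each further level is a single point on those geometries. So there are two things to ask. How high is the barrier, and what is the reaction energy? And how far does each number shift when the level changes?

What follows is electronic energy at B3LYP-D3(BJ)/def2-SVP in the gas phase wherever nothing else is named, with each barrier counted from the reactant at its lowest located minimum. For this step the calculation gives a 10.4 kcal/mol barrier in electronic energy above the reactant at its lowest located minimum at B3LYP-D3(BJ)/def2-SVP in the gas phase. Alongside it stands a reaction energy of -31.9 kcal/mol in electronic energy between the separate, relaxed molecules of the two sides at B3LYP-D3(BJ)/def2-SVP in the gas phase.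

Now take the single points one at a time, beginning with the level that shares its basis set with the geometry's own. At B3LYP/def2-SVP the step has a 10.0 kcal/mol barrier in electronic energy above the reactant at its lowest located minimum at B3LYP/def2-SVP//B3LYP-D3(BJ)/def2-SVP in the gas phase. Its energy balance is a reaction energy of -37.7 kcal/mol in electronic energy between the separate, relaxed molecules of the two sides at B3LYP/def2-SVP//B3LYP-D3(BJ)/def2-SVP in the gas phase. In terms of the shift, going from B3LYP-D3(BJ)/def2-SVP to B3LYP/def2-SVP//B3LYP-D3(BJ)/def2-SVP, in electronic energy in the gas phase, moves the barrier, counted from the reactant at its lowest located minimum, by 0.5 kcal/mol, which counts as about the same.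

Next come the two levels that share a second basis set. The single point at M06-2X/def2-TZVP yields a 10.6 kcal/mol barrier in electronic energy above the reactant at its lowest located minimum at M06-2X/def2-TZVP//B3LYP-D3(BJ)/def2-SVP in the gas phase. For the overall step it yields a reaction energy of -38.3 kcal/mol in electronic energy between the separate, relaxed molecules of the two sides at M06-2X/def2-TZVP//B3LYP-D3(BJ)/def2-SVP in the gas phase. As for the shift, going from B3LYP-D3(BJ)/def2-SVP to M06-2X/def2-TZVP//B3LYP-D3(BJ)/def2-SVP, in electronic energy in the gas phase, moves the barrier, counted from the reactant at its lowest located minimum, by 0.2 kcal/mol, which counts as about the same.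

Its partner, PBE0-D3(BJ)/def2-TZVP, yields a 12.1 kcal/mol barrier in electronic energy above the reactant at its lowest located minimum at PBE0-D3(BJ)/def2-TZVP//B3LYP-D3(BJ)/def2-SVP in the gas phase. The overall step there has a reaction energy of -28.0 kcal/mol in electronic energy between the separate, relaxed molecules of the two sides at PBE0-D3(BJ)/def2-TZVP//B3LYP-D3(BJ)/def2-SVP in the gas phase. Once more the shift: going from B3LYP-D3(BJ)/def2-SVP to PBE0-D3(BJ)/def2-TZVP//B3LYP-D3(BJ)/def2-SVP, in electronic energy in the gas phase, raises the barrier, counted from the reactant at its lowest located minimum, by 1.7 kcal/mol.

One level remains, with a basis set of its own. At ωB97X-D/6-311+G(d,p) the step has a 13.1 kcal/mol barrier in electronic energy above the reactant at its lowest located minimum at ωB97X-D/6-311+G(d,p)//B3LYP-D3(BJ)/def2-SVP in the gas phase. Its energy balance is a reaction energy of -34.9 kcal/mol in electronic energy between the separate, relaxed molecules of the two sides at ωB97X-D/6-311+G(d,p)//B3LYP-D3(BJ)/def2-SVP in the gas phase. Finally, going from B3LYP-D3(BJ)/def2-SVP to ωB97X-D/6-311+G(d,p)//B3LYP-D3(BJ)/def2-SVP, in electronic energy in the gas phase, raises the barrier, counted from the reactant at its lowest located minimum, by 2.7 kcal/mol.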